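Which bonds have to be made and broken on the way through `C[C@@H:2]1[C:5](=O)[CH:1]=[C:8]1c1ccco1>>C/[CH:2]=[C:8](\c1ccco1)[CH:1]=[C:5]=O`?

As drawn, from left to right, this step is an electrocyclic ring opening of a cyclobutenone to a vinylketene.

One bond has to be broken: C5-C2, the ring bond between the carbonyl carbon C5 and the methyl-bearing carbon C2. No pair of atoms that stands apart in the reactant becomes bonded in the product. The drawn order changes at other bonds as well. C5-C1 rises to a double bond. C8-C2 rises to a double bond. C1-C8 drops to a single bond.

The reactant, `C[C@@H:2]1[C:5](=O)[CH:1]=[C:8]1c1ccco1`, is a four-membered ring ketone with one carbon-carbon double bond in the ring, a methyl group on one saturated ring carbon and a furan ring on one alkene carbon. The product, `C/[CH:2]=[C:8](/[CH:1]=[C:5]=O)c1ccco1`, is an open chain whose one remaining ring is the furan. C2 is a stereocentre in the reactant and an alkene carbon in the product. C8 bears the furan ring, which stands directly on the new double bond C8-C2; as drawn, it lies on the same side of that bond as the methyl group on C2, with C1 opposite. C5 ends as the central carbon of the ketene unit, doubly bonded to C1 and to the oxygen.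

The class is one in which one molecule becomes another; each reaction energy is the difference between the minima at the two ends of the path: what the product side has, less what the reactant side has; the geometries, the harmonic frequencies and the energies all come from one level, B3LYP-D3(BJ)/def2-SVP in the gas phase. For this step the calculation gives a reaction energy of 2.3 kcal/mol in electronic energy and of 1.0 kcal/mol with zero-point energy: its correction is -1.3 kcal/mol. With the count of molecules unchanged no vibration is won from free motion or lost to it; each vibration holds zero-point energy even at absolute zero, and the correction comes from how stiff the vibrations are on either side. Class aside, over 550 computed steps in which one molecule becomes another, none larger than 23 non-hydrogen atoms, +0.3 kcal/mol is the median correction, and from -1.0 kcal/mol to +2.1 kcal/mol lie four in five; so a step of no known class is estimated by its electronic reaction energy unchanged, with 1.8 kcal/mol as the margin. Set apart as this class, 127 counted steps show a median correction of -0.9 kcal/mol, with -1.3 kcal/mol to -0.5 kcal/mol for four in five; this step's own correction lies at the lower end of that range. The finer rule puts the reaction energy with zero-point energy of a further step of the class at its electronic reaction energy less 0.9 kcal/mol, margin 0.4 kcal/mol, as far as that range reaches from the median; the two margins come from how far the corrections scatter; the error of the level itself is in neither. On this step the coarser rule adds nothing: 2.3 kcal/mol against 1.0 kcal/mol computed, 1.3 kcal/mol apart, inside the coarser rule's margin of 1.8 kcal/mol. With the class known, 2.3 kcal/mol less 0.9 kcal/mol comes to 1.4 kcal/mol, which leaves 0.4 kcal/mol to the computed 1.0 kcal/mol, inside the class's margin of 0.4 kcal/mol; on this step the class's rule is the closer of the two.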